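Student: How does this step run from the two partners to the ring, and how high is its barrier?

Tutor: Let us take it slowly and begin with the drawing, with what sits where. The reaction is `COC(=O)C[N+:3](=[CH2:1])[O-:5].C/[CH:6]=[CH:9]\C(F)(F)F>>COC(=O)C[N:3]1[CH2:1][C@H:6](C)[C@H:9](C(F)(F)F)[O:5]1`. On the left stands `COC(=O)C[N+:3](=[CH2:1])[O-:5]`. Its N3 carries a formal positive charge, and O5, bonded to N3, carries a formal negative charge. N3 is joined by a double bond to C1, a methylene end, and it also bears a side chain: a methylene group leading on to the methyl ester group. Beside it stands `C/[CH:6]=[CH:9]\C(F)(F)F`. Here C6 and C9 share a double bond; C6 bears a methyl group and C9 bears the trifluoromethyl group. Each of these two carbons also carries one hydrogen.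

To the right of the arrow stands `COC(=O)C[N:3]1[CH2:1][C@H:6](C)[C@H:9](C(F)(F)F)[O:5]1`. Now C1 is bonded to C6 and O5 is bonded to C9, so two bonds form. C1-N3 drops to a single bond, and C6-C9 drops to a single bond. The drawn product holds a ring of five atoms, with nitrogen and oxygen side by side in it.

As drawn, from left to right, this step is a 1,3-dipolar cycloaddition of a nitrone to an alkene. Its transition state is exo, taking the methyl group as the reference group, and the reacting atoms form a ring of five atoms there.

Now we can follow the path. For all the numbers below, the level is B3LYP-D3(BJ)/def2-SVP in the gas phase, the energies are given in electronic energy and a barrier is counted from the complex of the two partners, unless something else is named. Likewise, the bond orders are of Wiberg's kind, in the IAO basis and the charges are IAO charges.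

Put your finger on C1 and C6, and on O5 and C9, the atoms of the two new bonds: once 4% of the stretch of the path in which the bonds change lies behind, the electronic energy at B3LYP-D3(BJ)/def2-SVP in the gas phase has come to 5.3 kcal/mol above the complex of the two partners; C1-C6 measures 2.69 Å (bond order 0.07), O5-C9 measures 2.51 Å (0.07).

The path runs in one stage. Where on that path does the transition state lie? 46% of the stretch of the path in which the bonds change lies before the transition state. And how far have the bond changes come there? Judged by how far the bond changes have come at the transition state, 37% on average (under 40% early, over 60% late), the transition state is early; the per cent of the stretch says where it lies on the way, which is another measure. How high does the transition state stand? The climb to it comes out as a 12.8 kcal/mol barrier above the complex of the two partners, in electronic energy at B3LYP-D3(BJ)/def2-SVP in the gas phase. Right beside it stands a 16.7 kcal/mol barrier above the complex of the two partners, in electronic energy at ωB97M-V/def2-TZVP//B3LYP-D3(BJ)/def2-SVP in the gas phase.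

Return now to C1-C6 and O5-C9: once 97% of the stretch of the path in which the bonds change lies behind, the electronic energy at B3LYP-D3(BJ)/def2-SVP in the gas phase has come to 15.9 kcal/mol below the complex of the two partners; C1-C6 measures 1.58 Å (bond order 0.95), O5-C9 measures 1.61 Å (0.86). Note that the point at 97% of that stretch is not the path's end: its energy stands 9.5 kcal/mol above the minimum at the product end of the path. The calculation gives a reaction energy that comes to -25.4 kcal/mol between the minima at the two ends of the path, in electronic energy at B3LYP-D3(BJ)/def2-SVP in the gas phase.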